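Read from its structure, the reactant `[CH3:6]/[CH:7]=[N:3]\[CH:2](C)C(=O)O` carries a methyl group and a carboxylic acid group on C2, next to the imine nitrogen N3. The whole step is drawn as `C[CH:2](C(=O)O)/[N:3]=[CH:7]\[CH3:6]>>C[C:2](C(=O)O)=[N+:3]=[CH-:7].[CH4:6]`. A class means here the same pattern of bonds that form, break or change their order, between the same elements; its members are steps of two public data sets, computed anew.

The reactant is an imine. C2 is a saturated carbon with four substituents: the methyl group, the carboxylic acid group, H2 and N3. The carboxylic acid group has its carbon bonded to C2, and that carbon bears a carbonyl oxygen and a hydroxyl oxygen. N3 carries a double bond to C7, and C7 bears one hydrogen and a methyl group whose carbon is C6. The reacting atoms form a chain from C2 through N3 and C7 to C6, and H2 sits on the C2 end of that chain. Both groups on C2 take no part in the bonds that change. No ring is drawn on either side of the step, and one molecule gives two.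

Two bonds break, C2-H2 and C6-C7. One bond forms, C6-H2, and it joins H2 to the methyl group that has parted from C7; that fragment is methane, `C`. The C2-N3 bond rises to a double bond. The other product is `[CH-:7]=[N+:3]=[C:2](C)C(=O)O`. Its N3 now bears two double bonds and a formal positive charge, C7 bears one hydrogen and a formal negative charge, and C2 bears the methyl group and the carboxylic acid group with H2 gone.

Both barriers are electronic energies in the gas phase, counted from the minimum at the reactant end of the path, on geometries from B3LYP-D3(BJ)/def2-SVP. Between M06-2X/def2-TZVP and ωB97M-V/def2-TZVP this step's barrier moves by +0.3 kcal/mol: from 88.7 kcal/mol to 89.0 kcal/mol. For that change the class's median is +0.4 kcal/mol over 79 steps computed alike; eight of ten lie between -0.1 kcal/mol and +0.8 kcal/mol; this step lies inside that span. The class's median move, +0.4 kcal/mol, is small: what counts on a next step of this class computed alike is the allowance: the barrier at M06-2X/def2-TZVP with the median added came within 0.5 kcal/mol of the barrier at ωB97M-V/def2-TZVP in eight of ten or more of these steps. This step's own sum, 89.1 kcal/mol, misses its barrier at ωB97M-V/def2-TZVP by 0.1 kcal/mol: within the allowance; with nothing added the two barriers lie 0.3 kcal/mol apart; this step is itself among the 79 steps counted.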